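How far along its path does the saddle point of this step lie, and does the step go with the others of its class?

Let us start at the reactant end of the path, where every bond still stands as drawn, and write the whole step down: `N#C[C:10]1=[C:5](C#N)[C@@:2]2(c3ccc(Br)cc3)[CH:8]=[CH:6][C@@H:3]1[CH2:4][CH2:9]2>>N#C[c:10]1[c:5](C#N)[c:2](-c2ccc(Br)cc2)[cH:8][cH:6][cH:3]1.[CH2:4]=[CH2:9]`. As drawn, from left to right, this step is a retro-Diels-Alder loss of an alkene from a bicyclooctadiene to an arene.

Stay with the reactant for a moment, `N#C[C:10]1=[C:5](C#N)[C@@:2]2(c3ccc(Br)cc3)[CH:8]=[CH:6][C@@H:3]1[CH2:4][CH2:9]2`, and walk round it atom by atom. C2 and C3 are the two bridgeheads of the bicyclic skeleton, and three bridges of two carbons each join them. One bridge runs through C5 and C10, which share a double bond. A second runs through C8 and C6, which share another double bond. The third runs through C4 and C9, two methylene carbons joined by a single bond. Any two of the three bridges close a ring of six atoms with C2 and C3.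

Now look at what each reacting atom carries. C2 bears a para-bromophenyl group, while C3 bears one hydrogen, so the two bridgeheads are unlike. C5 stands next to C2 and bears a cyano group. C10 stands next to C3 and bears a cyano group as well. C8 and C6 bear one hydrogen each, and C4 and C9 bear two hydrogens each.

Next, the bonds. Two bonds break: C2-C9 at the substituted bridgehead and C3-C4 at the bridgehead with the hydrogen. No new pair of atoms becomes bonded anywhere in this step. The two methylene carbons leave as ethene, `[CH2:4]=[CH2:9]`, and C4-C9 rises to a double bond.

The six atoms C2, C5, C10, C3, C6 and C8 stay bonded in one ring. C2-C5, C2-C8, C10-C3 and C3-C6, all single in the reactant, gain double-bond character. That ring is the arene of the product, `N#C[c:10]1[c:5](C#N)[c:2](-c2ccc(Br)cc2)[cH:8][cH:6][cH:3]1`, in which all six ring bonds are drawn as arene bonds. There C2 keeps its bromophenyl group, C5 and C10 keep their cyano groups on neighbouring ring atoms, and C3, C6 and C8 keep one hydrogen each.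

The two bonds to watch along the path are C2-C9 and C3-C4.

At B3LYP-D3(BJ)/def2-SVP in the gas phase: electronic energies, counted from the minimum at the reactant end of the path; a bond's progress is the share made of its change in Wiberg bond order between the path's two ends. The step has a barrier of 28.2 kcal/mol and a reaction energy of -5.4 kcal/mol. At the saddle point C2-C9 measures 2.19 Å (bond order 0.42) and C3-C4 measures 2.02 Å (bond order 0.51). The 43 steps of its class, computed alike, have a median of 50% for how far the two breaking bonds have come at the saddle point, and eight of ten lie between 49% and 50%; here it is 51% on the mean: this step lies at the upper edge of that span, within a point of its end. Up to a reaction energy of -10.3 kcal/mol, their median, these steps make up the more downhill half, with saddle points at a median of 49%; the other half at 50%: within a point of each other: in this class the two halves do not part; this step is of the less downhill half. Beside two other classes computed alike, from the most downhill on, each with its median reaction energy and the median of how far the bonds have come at its saddle points: 233 steps of the kind a 1,3-dipolar cycloaddition of a diazo compound to an alkyne: -44.0 kcal/mol, 27%; this step's own class, 43 steps: -10.3 kcal/mol, 50%; 45 steps of the kind a loss of dihydrogen from a cyclohexa-1,4-diene to an arene: -3.4 kcal/mol, 47%. In this step's class the bonds have come within one point of the class's median in eight of ten or more of the steps: so much to allow for on a next step of the class.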